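Notes to self: start from the groups on the reacting atoms in `C=[C:5](C/[N:7]=[C:8](/C)N)[NH:4]C>>C=[C:5]1C[N:7]1[C:8](C)(N)[NH:4]C`. C5 is an alkene carbon: it carries a terminal methylene through a double bond, the amine nitrogen N4, and a methylene linker that runs to N7. N4 carries one hydrogen and a methyl group besides C5, and this end of the molecule is an enamine with a methyl group on its nitrogen. N7 has two neighbours, the linker methylene and C8, and the bond to C8 is double. C8 also carries a methyl group and an amino group, and the unit around it is an amidine. C5 and N7 stand two bonds apart across the linker; N4 and C8 stand four bonds apart along the chain. The step takes this one molecule to an isomer of it, `C=[C:5]1C[N:7]1[C:8](C)(N)[NH:4]C`. Steps of two public data sets, computed anew, with the same pattern of forming, breaking and order-changing bonds between the same elements make up its class. Four bonds change, all among N4, C5, N7 and C8. N4-C5 breaks, N4-C8 forms, C5-N7 forms, and C8-N7 drops to a single bond. C5 trades N4 for N7 as its nitrogen partner. At the saddle point the reacting atoms form a ring of four atoms. New in the product is a three-membered ring of C5, N7 and the linker methylene, with the terminal methylene double-bonded to C5 outside the ring. C8 is now a saturated carbon bearing N7, N4, the amino group and the methyl group, and N4 keeps its hydrogen and its methyl group. Geometries from B3LYP-D3(BJ)/def2-SVP; on them electronic energies in the gas phase, barriers from the minimum at the reactant end of the path. The barrier of this step: 87.0 kcal/mol at M06-2X/def2-TZVP; 86.0 kcal/mol at ωB97M-V/def2-TZVP; the move, -1.0 kcal/mol. For that change the class's median is -0.8 kcal/mol over 101 steps computed alike; eight of ten lie between -1.9 kcal/mol and +0.4 kcal/mol; this step lies inside that span. Add the class's median to a barrier at M06-2X/def2-TZVP: in eight of ten or more of these steps the sum lay within 1.2 kcal/mol of the barrier at ωB97M-V/def2-TZVP; on a next step of the class allow for as much. This step's own sum, 86.2 kcal/mol, misses its barrier at ωB97M-V/def2-TZVP by 0.2 kcal/mol: within the allowance; taken as it is, the barrier at M06-2X/def2-TZVP misses that at ωB97M-V/def2-TZVP by 1.0 kcal/mol; this step is itself among the 101 steps counted.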